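`[CH2:8]=[N+:9]=[N-:6].CCN(C)[C:7]#[N:4]`

What do you have to make and break among C8-C7, N6-N4, C8-N9, C7-N4 and N9-N6 in `[CH2:8]=[N+:9]=[N-:6].CCN(C)[C:7]#[N:4]>>CCN(C)[C:7]1=[N:4][N:6]=[N:9][CH2:8]1`? As drawn, from left to right, this step is a 1,3-dipolar cycloaddition of a diazo compound to a nitrile.

Look at the two molecules. On the left stands diazomethane, a chain of three atoms: the methylene carbon C8 with its two hydrogens, the central nitrogen N9 with a formal positive charge, and the end nitrogen N6 with a formal negative charge. Its partner is a nitrile. Its carbon C7 carries, besides the triple bond to N4, an amino nitrogen with one methyl and one ethyl group on it, and N4 is the bare end of the group.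

Which atoms meet? The two ends of the chain go to the two ends of the triple bond, C8 to C7 and N6 to N4. Two bonds form: C8-C7 and N6-N4. What gives way? C8-N9 drops to a single bond, and C7-N4 drops from a triple bond to a double bond. N9-N6 is drawn as a double bond on both sides of the arrow. Does anything break outright? No: every pair of atoms bonded on the left is still bonded on the right.

At the saddle point, the reacting atoms C8, N9, N6, N4 and C7 form a ring of five atoms.

And the product? It is a five-membered ring with three nitrogens in a row between two carbons: C7 now bears the amino group and a double bond to N4, C8 is a ring methylene, and the formal charges are gone.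

On geometries from B3LYP-D3(BJ)/def2-SVP throughout: electronic energies in the gas phase, with barriers from the separated molecules. -1.6 kcal/mol: by so much this step's barrier moves from M06-2X/def2-TZVP, 22.7 kcal/mol, to ωB97M-V/def2-TZVP, 21.1 kcal/mol. For that change the class's median is -1.7 kcal/mol over 44 steps computed alike; eight of ten lie between -2.8 kcal/mol and -1.0 kcal/mol; this step lies inside that span. The barrier at M06-2X/def2-TZVP with the class's median added came within 1.1 kcal/mol of the barrier at ωB97M-V/def2-TZVP in eight of ten or more of these steps: allow for as much on a next step of the class. For this step too the sum came within the allowance: 21.0 kcal/mol, 0.1 kcal/mol from its barrier at ωB97M-V/def2-TZVP; with nothing added the two barriers lie 1.6 kcal/mol apart; this step is one of the 44 steps counted.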